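`C=[CH:2][C:4](=O)[NH:6]C(C)N`

Let us start with the bonds. C2-H6 forms. N6-H6 breaks, and C4-C2 breaks. That is the whole ledger of bonds made and bonds lost, and we can read it straight off the drawing of `C=[CH:2][C:4](=O)[NH:6]C(C)N`.

C4 is the carbonyl carbon. On one side it carries the vinyl carbon C2, on the other the nitrogen N6, and N6 carries H6 as well as the carbon that bears the methyl group and the amino group. H6 leaves N6 and ends on C2. C2 lets go of C4 and departs with its neighbour as `C=[CH2:2]`. What remains is `CC(N)[N:6]=[C:4]=O`, in which N6-C4 rises to a double bond while the carbonyl oxygen stays where it was.

Now we trace the reacting atoms at the saddle point: C2, C4, N6, H6, and back to C2. They form a ring of four atoms.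

One molecule goes in and two fragments come out. How high is the barrier for such a step? And how does the number depend on the level at which we ask for it? Before we write any energy on the board we fix our convention: energies are given in electronic energy at B3LYP-D3(BJ)/def2-SVP in the gas phase, unless something else is named, and a barrier is counted from the minimum at the reactant end of the path.

The saddle point and the minima on both sides of it were optimised at that level, and every other level is a single point on those structures. For the geometry's own level we write down a barrier in electronic energy above the minimum at the reactant end of the path at B3LYP-D3(BJ)/def2-SVP in the gas phase that comes to 76.7 kcal/mol. Between the two ends, the same calculation yields a reaction energy of 16.5 kcal/mol in electronic energy between the minima at the two ends of the path at B3LYP-D3(BJ)/def2-SVP in the gas phase.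

What remains when the dispersion term is taken away? We obtain a barrier in electronic energy above the minimum at the reactant end of the path at B3LYP/def2-SVP//B3LYP-D3(BJ)/def2-SVP in the gas phase that comes to 76.3 kcal/mol. Put as a difference, at B3LYP-D3(BJ)/def2-SVP, in electronic energy, the D3(BJ) dispersion term moves the barrier, counted from the minimum at the reactant end of the path, by 0.4 kcal/mol, which counts as about the same.

Next on the board is the first of the two levels that carry the other basis set. Here the computed value is a barrier in electronic energy above the minimum at the reactant end of the path at M06-2X/def2-TZVP//B3LYP-D3(BJ)/def2-SVP in the gas phase that comes to 80.6 kcal/mol. Against our starting level, going from B3LYP-D3(BJ)/def2-SVP to M06-2X/def2-TZVP//B3LYP-D3(BJ)/def2-SVP, in electronic energy in the gas phase, raises the barrier, counted from the minimum at the reactant end of the path, by 3.9 kcal/mol. For the ends of the path this level has a reaction energy of 15.9 kcal/mol in electronic energy between the minima at the two ends of the path at M06-2X/def2-TZVP//B3LYP-D3(BJ)/def2-SVP in the gas phase.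

One level is still open. The single points there lead to a barrier in electronic energy above the minimum at the reactant end of the path at ωB97M-V/def2-TZVP//B3LYP-D3(BJ)/def2-SVP in the gas phase that comes to 79.9 kcal/mol. For the two ends we note a reaction energy of 16.5 kcal/mol in electronic energy between the minima at the two ends of the path at ωB97M-V/def2-TZVP//B3LYP-D3(BJ)/def2-SVP in the gas phase. As for the barrier against the geometry's own level, going from B3LYP-D3(BJ)/def2-SVP to ωB97M-V/def2-TZVP//B3LYP-D3(BJ)/def2-SVP, in electronic energy in the gas phase, raises the barrier, counted from the minimum at the reactant end of the path, by 3.3 kcal/mol.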